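Bonds to track in `N#Cc1ccc([N:7]2[CH2:9][CH2:2][C:5]2=O)cc1>>N#Cc1ccc([N:7]=[C:5]=O)cc1.[CH2:9]=[CH2:2]`: C2-C5 breaks, C9-N7 breaks, C2-C9 rises to a double bond and N7-C5 rises to a double bond. Note to self: that list covers all four bonds of the drawn ring, which runs N7, C9, C2, C5 and back to N7. So nothing new gets joined: every pair of atoms bonded in the products is already bonded in the reactant `N#Cc1ccc(N2CCC2=O)cc1`.

Go round the ring atom by atom. N7 carries the aryl ring and has single bonds to C9 and C5; in `N#Cc1ccc([N:7]=[C:5]=O)cc1` it keeps the aryl ring and has one double bond, to C5. C5 is the carbonyl carbon, with its oxygen and single bonds to N7 and C2; on the product side it has double bonds to N7 and to that same oxygen. C2 and C9 are the two methylene carbons, joined by a single bond, with C2 tied to C5 and C9 tied to N7. They leave as `C=C`, ethene, each with its two hydrogens. No hydrogen moves. The cyano group stands para to N7 on the aryl ring and appears unchanged on both sides.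

Count the drawn links between ring atoms: four single ones on the left, two double ones on the right. The ring splits across two opposite bonds, leaving N7 joined to C5 and C9 joined to C2. Read right to left, the arrow is the isocyanate adding across ethene, N7 to C9 and C5 to C2; there is one molecule on the left and two on the right. What the drawing leaves open: how high is the saddle point on the way to these two molecules?

Each number in a solvent rests on single points at the gas-phase geometries, in electronic energy at B3LYP-D3(BJ)/def2-SVP, and is set against the gas phase; the barrier is counted from the minimum at the reactant end of the path; up to 0.5 kcal/mol counts as about the same. The calculation finds a barrier of 57.9 kcal/mol in the gas phase for the cleavage of this ring. As drawn, N7 and C5 stay bonded on both sides of the arrow, and so do C9 and C2. In acetonitrile the conductor-like model raises the barrier by 0.3 kcal/mol and SMD raises it by 0.8 kcal/mol: the first counts as about the same as in the gas phase. C5 bears the carbonyl oxygen on both sides of the arrow. In toluene the conductor-like model raises the barrier by 0.1 kcal/mol and SMD raises it by 0.9 kcal/mol: the first counts as about the same as in the gas phase. Acetonitrile and toluene leave the barrier about where the other does, 0.2 kcal/mol apart, both in the conductor-like model. Charges are IAO charges. The labelled atoms are N7, C9, C2 and C5, the four ring atoms of the drawn reactant: C2-C5 and C9-N7 break, C2-C9 rises to a double bond, and N7-C5 rises to a double bond. The labelled atoms bear 0.26 e more charge, whatever its sign, at the transition state than at the reactant end of the path. In every 100 steps computed alike whose labelled atoms bear over 0.10 e more charge, signs aside, at the transition state, acetonitrile in the conductor-like model lowers the barrier in 64, raises it in 15 and leaves it about the same in 21: this step belongs to the 21 with about the same barrier; in SMD acetonitrile raises this step's barrier.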